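I start with what is drawn. `Clc1cccc([N:4]=[CH2:7])c1` carries a 3-chlorophenyl ring on N4, and `N#CC[N:4]=[CH2:7]` carries a cyanomethyl group on that same atom. The partner in both is `[BH3-:9][NH3+:1]`. Written out, the step is `[BH3-:9][NH3+:1].Clc1cccc([N:4]=[CH2:7])c1>>[BH2:9][NH2:1].Clc1cccc([NH:4][CH3:7])c1`. I read the bonds off it. H1-N4 forms and H9-C7 forms. H1-N1 breaks and B9-H9 breaks. The varied group sits directly on a reacting atom, and C7 is its neighbour across the double bond.

Now, what would the group do? The forecaster reasoned that the hydride would run ahead of the proton. It thought the barrier would then hang on how easily C7 accepts negative charge. An aryl ring should lower the empty pi orbital of the double bond and spread charge from N4 through the ring. A meta chlorine should pull further. The forecaster argued that the cyanomethyl group would pull only through one saturated carbon. The forecaster expected the 3-chlorophenyl member to have the lower barrier, and it guessed a size for the gap.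

Energies are given in electronic energy at ωB97M-V/def2-TZVP//B3LYP-D3(BJ)/def2-SVP in the gas phase, unless something else is named, and a barrier is counted from the separated molecules. The blind forecast that the 3-chlorophenyl member would have the lower barrier does not hold: the barrier in electronic energy above the separated molecules at ωB97M-V/def2-TZVP//B3LYP-D3(BJ)/def2-SVP in the gas phase for the 3-chlorophenyl member, 9.1 kcal/mol, is higher than that for the cyanomethyl member, 7.7 kcal/mol. On the size of the gap, the blind forecast of 2.0 kcal/mol for the gap by which the 3-chlorophenyl member would lie below the other, both barriers taken in electronic energy above the separated molecules at ωB97M-V/def2-TZVP//B3LYP-D3(BJ)/def2-SVP in the gas phase, came out 3.4 kcal/mol too large. I pin down the difference itself: the barrier in electronic energy above the separated molecules at ωB97M-V/def2-TZVP//B3LYP-D3(BJ)/def2-SVP in the gas phase of the 3-chlorophenyl member lies 1.4 kcal/mol above that of the cyanomethyl member.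

Now I go to the transition states. Bond orders are Wiberg bond orders in the IAO basis, at B3LYP-D3(BJ)/def2-SVP. The transition state is early in both members. N4 carries the group, and I ask about its bond to H1 here. At the transition state of the 3-chlorophenyl member, H1-N1 and H1-N4 are about equally far along, and H1-N1 and H1-N4 are about equally far along at the transition state of the cyanomethyl member. C7 is the neighbour, and I go there now. H9-C7 is further along than H1-N1 at the transition state of the 3-chlorophenyl member, and at the transition state of the cyanomethyl member, H9-C7 is further along than H1-N1. That leaves B9-H9, on the boron side. At the transition state of the 3-chlorophenyl member, B9-H9 and H9-C7 are about equally far along, and B9-H9 and H9-C7 are about equally far along at the transition state of the cyanomethyl member. I compare the two members directly across all four bonds: the two members are about the same in the mean share of their change in bond order that the four forming and breaking bonds have made, the share of its change in bond order that H1-N4 has made, the share of its change in bond order that H9-C7 has made, the share of its change in bond order that H1-N1 has made, the share of its change in bond order that B9-H9 has made and the synchronicity, all at the transition state.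

Where does the step end? It ends in `BN` plus `CNc1cccc(Cl)c1`, or plus `CNCC#N` for the cyanomethyl member. The reaction energy in electronic energy between the separate, relaxed molecules of the two sides at ωB97M-V/def2-TZVP//B3LYP-D3(BJ)/def2-SVP in the gas phase for the cyanomethyl member, -34.9 kcal/mol, and that for the 3-chlorophenyl member, -35.4 kcal/mol, are about the same. One last check, on the same pair at the geometry's own level: the barrier in electronic energy above the separated molecules at B3LYP-D3(BJ)/def2-SVP in the gas phase for the 3-chlorophenyl member, 0.6 kcal/mol, is higher than that for the cyanomethyl member, -0.8 kcal/mol.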